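`O=[c:3]1[o:1][n:8][c:4](-[c:2]2ccccc2C(F)(F)F)[o:6]1`

A: Look at the five-membered ring. C3 carries a carbonyl oxygen outside the ring and is bonded to O1 and O6; O1 is bonded to N8, and C4 links N8 to O6. On C4 sits an aryl group, attached through C2, and the ring carbon next to C2 bears a trifluoromethyl group.

B: What leaves, and what stays?

A: As drawn, the step runs `O=[c:3]1[o:1][n:8][c:4](-[c:2]2ccccc2C(F)(F)F)[o:6]1>>O=[C:3]=[O:1].FC(F)(F)c1cccc[c:2]1[N:8]=[C:4]=[O:6]`. As drawn, from left to right, this step is a loss of carbon dioxide from a dioxazolone to an isocyanate (the Lossen type).

B: Which bonds have to change for that?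

A: Three break: N8-O1, C3-O6 and C2-C4. One forms: C2-N8, so the aryl group ends on nitrogen. C4-O6 rises to a double bond. O1-C3 rises to a double bond as well, in the carbon dioxide that departs.

B: How high is the saddle point for all that, and how far does the number differ from level to level? Where was the geometry found?

A: The saddle point and the minima on both sides were optimised at B3LYP-D3(BJ)/def2-SVP, and each other level is a single point on those same geometries. The level is B3LYP-D3(BJ)/def2-SVP in the gas phase and the energies are given in electronic energy, unless something else is named; a barrier is counted from the reactant at its lowest located minimum.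

B: Then go level by level, shifts before barriers. Where do you start?

A: With the two levels that share a basis set. Set against B3LYP-D3(BJ)/def2-SVP, B3LYP/6-31G(d)//B3LYP-D3(BJ)/def2-SVP moves the barrier, counted from the reactant at its lowest located minimum, by 0.5 kcal/mol, which counts as about the same, both in electronic energy in the gas phase.

B: And the second of those two?

A: Here set against B3LYP-D3(BJ)/def2-SVP, B3LYP-D3(BJ)/6-31G(d)//B3LYP-D3(BJ)/def2-SVP moves the barrier, counted from the reactant at its lowest located minimum, by 0.8 kcal/mol, which counts as about the same, both in electronic energy in the gas phase.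

B: Now the two levels with other functionals and other basis sets. What happens at the next one?

A: For that one, set against B3LYP-D3(BJ)/def2-SVP, M06-2X/def2-TZVP//B3LYP-D3(BJ)/def2-SVP raises the barrier, counted from the reactant at its lowest located minimum, by 7.5 kcal/mol, both in electronic energy in the gas phase.

B: And the last?

A: Lastly, set against B3LYP-D3(BJ)/def2-SVP, ωB97X-D/6-311+G(d,p)//B3LYP-D3(BJ)/def2-SVP raises the barrier, counted from the reactant at its lowest located minimum, by 1.3 kcal/mol, both in electronic energy in the gas phase.

B: What are the barriers themselves, in that same order?

A: With the saddle point and the minima on both sides kept as optimised at B3LYP-D3(BJ)/def2-SVP, the barrier in electronic energy above the reactant at its lowest located minimum in the gas phase comes to 39.5 kcal/mol at B3LYP-D3(BJ)/def2-SVP, 39.0 kcal/mol at B3LYP/6-31G(d), 38.7 kcal/mol at B3LYP-D3(BJ)/6-31G(d), 47.0 kcal/mol at M06-2X/def2-TZVP and 40.8 kcal/mol at ωB97X-D/6-311+G(d,p).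

B: And the two sides of the step? How far apart do the separate molecules lie at each level?

A: The calculation finds a reaction energy of -46.4 kcal/mol in electronic energy between the separate, relaxed molecules of the two sides at B3LYP-D3(BJ)/def2-SVP in the gas phase.

B: And at the two levels that share a basis set?

A: One of them gives a reaction energy of -44.5 kcal/mol in electronic energy between the separate, relaxed molecules of the two sides at B3LYP/6-31G(d)//B3LYP-D3(BJ)/def2-SVP in the gas phase. The other gives a reaction energy of -41.1 kcal/mol in electronic energy between the separate, relaxed molecules of the two sides at B3LYP-D3(BJ)/6-31G(d)//B3LYP-D3(BJ)/def2-SVP in the gas phase.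

B: And the remaining two?

A: The next is a reaction energy of -44.8 kcal/mol in electronic energy between the separate, relaxed molecules of the two sides at M06-2X/def2-TZVP//B3LYP-D3(BJ)/def2-SVP in the gas phase. The last is a reaction energy of -48.8 kcal/mol in electronic energy between the separate, relaxed molecules of the two sides at ωB97X-D/6-311+G(d,p)//B3LYP-D3(BJ)/def2-SVP in the gas phase.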